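In `[BH3-:1][NH3+:7].FC(F)[C:5](c1cccc(Cl)c1)=[O:9]>>[BH2:1][NH2:7].FC(F)[C@H:5](c1cccc(Cl)c1)[OH:9]`, the bonds H7-O9 and H1-C5 have to be made, and the bonds H7-N7 and B1-H1 have to be broken. The step drawn here, read from left to right, is a transfer of two hydrogens from an amine borane to a carbonyl group. One partner is the amine borane `[BH3-:1][NH3+:7]`, in which B1 and N7 are joined directly. B1 carries three hydrogens, and H1 is one of them. N7 also carries three hydrogens, and H7 is one of them. No carbon group stands on either atom. As drawn, B1 bears a formal negative charge and N7 a formal positive charge, and the molecule is neutral overall. The other partner is the ketone `[O:9]=[C:5](c1cccc(Cl)c1)C(F)F`, whose carbonyl group is C5-O9, drawn as a double bond. C5 carries two carbon groups. One is a difluoromethyl group, whose carbon bears two fluorines and one hydrogen and stands directly next to the carbonyl carbon. The other is a phenyl ring with a chlorine in a meta position to the point of attachment. This ring has six carbons, and none of its bonds changes in the drawing. O9 carries nothing but C5 in the ketone. The step moves H1 from B1 to C5 and moves H7 from N7 to O9. The two hydrogens thus depart from neighbouring atoms, B1 and N7, and arrive on neighbouring atoms, C5 and O9. C5-O9 drops to a single bond. The organic product is the secondary alcohol `[OH:9][C@@H:5](c1cccc(Cl)c1)C(F)F`. Its carbon C5 now bears four different groups: the former H1, the hydroxyl oxygen O9 with the former H7 on it, the difluoromethyl group and the chlorinated phenyl ring. The product is drawn with one defined configuration at this centre. The other product is `[BH2:1][NH2:7]`, in which B1 and N7 each keep two hydrogens and neither atom bears a formal charge as drawn. B1-N7 is drawn as a single bond on both sides of the arrow. The fluorines and the chlorine stay on the carbons that carry them in the ketone. A bond's progress is the share made of its change in Wiberg bond order from end to end of the path; the energies, electronic, in the gas phase, at B3LYP-D3(BJ)/def2-SVP, count from the complex of the two partners. The barrier comes to 6.8 kcal/mol, the reaction energy to -21.2 kcal/mol. The saddle point in numbers: H7-O9 1.43 Å (bond order 0.24), H1-C5 1.41 Å (bond order 0.39), H7-N7 1.12 Å (bond order 0.65) and B1-H1 1.36 Å (bond order 0.52). On the mean the four forming and breaking bonds have come 35% of their way at the saddle point; the 235 steps of its class computed alike show a median of 38%, eight of ten between 34% and 40%: this step lies at the lower edge of that span, within a point of its end. Cut in two at their median reaction energy, -17.5 kcal/mol, these steps part so: the more downhill half has its saddle points at a median of 36%, the other half at 39%: in this class the bonds have come less far at the saddle points of the more downhill steps; this step is of the more downhill half. Three classes computed alike, in the order of their median reaction energies, each with that median and with the median of how far the bonds have come at its saddle points: 80 steps of the kind an oxidation of a sulfide or thiophene at sulfur by a peracid: -41.9 kcal/mol, 26%; this step's own class, 235 steps: -17.5 kcal/mol, 38%; 184 steps of the kind a [1,5]-sigmatropic shift of an acyl group around a cyclopentadiene ring: -2.7 kcal/mol, 49%. In this step's class the bonds have come within 4 points of the class's median in eight of ten or more of the steps: so much to allow for on a next step of the class; less far the more downhill that next step is. At the more reliable ωB97M-V/def2-TZVP the median reaction energy for the oxidation of a sulfide or thiophene at sulfur by a peracid would be about -52 kcal/mol in place of -41.9 kcal/mol.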